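`C[c:2]1[n:5][n:7][n:1](-c2ccc(C#N)cc2)[n:6]1`

A drawing is the one thing here that can be checked by eye, so start there. The reactant is a five-membered ring of one carbon and four nitrogens. C2 is the ring carbon and carries a methyl group. N1 carries a phenyl ring, and that phenyl ring bears a cyano group at the position opposite N1. N6 stands between C2 and N1 and bears no substituent. N5 and N7 are neighbours, with N5 bonded to C2 and N7 bonded to N1, and neither bears a substituent.

Drawn with its labels, the step is `C[c:2]1[n:5][n:7][n:1](-c2ccc(C#N)cc2)[n:6]1>>C[C:2]#[N+:6][N-:1]c1ccc(C#N)cc1.[N:5]#[N:7]`. As drawn, from left to right, this step is a loss of dinitrogen from a 2,5-disubstituted tetrazole to a nitrile imine.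

Check the atoms across the arrow. The methyl group stays on C2 and the aryl ring stays on N1. N5 and N7 leave as a molecule of their own. Two bonds break, C2-N5 and N1-N7. On the right, C2 and N6 are joined by a triple bond, as are N5 and N7; N6 carries a formal positive charge and N1 a formal negative one.

Two conventions come before any figure is trusted. Energies are given in electronic energy at B3LYP-D3(BJ)/def2-SVP in the gas phase, unless something else is named, and a barrier is counted from the minimum at the reactant end of the path. By bond order is meant the Wiberg bond order in the IAO basis, by charge the IAO charge.

Take N1-N7 and C2-N5, the two bonds that must break. 27% into the stretch of the path in which the bonds change, the electronic energy at B3LYP-D3(BJ)/def2-SVP in the gas phase stands at 26.2 kcal/mol above the minimum at the reactant end of the path; C2-N5 is 1.40 Å long (bond order 1.12), N1-N7 is 1.84 Å long (0.70).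

Do N1-N7 and C2-N5 give way together, or one after the other? Along the path N1-N7 changes before C2-N5. How many points of the path lie between the two bonds? N1-N7 is half changed at 31% of the stretch of the path in which the bonds change, and C2-N5 is half changed at 56% of that stretch.

Where on the path does the transition state lie? The transition state comes at 60% of that stretch. Early or late, then, when judged by the bonds themselves? Judged by how far the bond changes have come, the transition state is late. And how high is it? The climb comes out as a 36.8 kcal/mol barrier in electronic energy above the minimum at the reactant end of the path at B3LYP-D3(BJ)/def2-SVP in the gas phase, beside a 44.4 kcal/mol barrier in electronic energy above the minimum at the reactant end of the path at ωB97M-V/def2-TZVP//B3LYP-D3(BJ)/def2-SVP in the gas phase.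

Is there a resting place anywhere on the way, or a single passage? The path runs in one stage.

Past the saddle point, do N1-N7 and C2-N5 still show any bond? 97% into the stretch of the path in which the bonds change, the electronic energy at B3LYP-D3(BJ)/def2-SVP in the gas phase stands at 24.6 kcal/mol above the minimum at the reactant end of the path; C2-N5 is 2.39 Å long (bond order 0.08), N1-N7 is 2.46 Å long (0.08). At 97% of that stretch the path is not yet at its end: the energy there lies 9.2 kcal/mol above the minimum at the product end of the path. The calculation gives a 15.4 kcal/mol reaction energy in electronic energy between the minima at the two ends of the path at B3LYP-D3(BJ)/def2-SVP in the gas phase.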